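The forecaster could see the two structures and the bonds that change. It could see no barrier, no length and no bond order from the calculation.

The reaction as drawn is `[CH:2]#[N+:1][NH-:7].COC(OC)[C:4](C)=[CH2:5]>>COC(OC)[C@:4]1(C)[NH:7][N:1]=[CH:2][CH2:5]1`. As drawn, from left to right, this step is a 1,3-dipolar cycloaddition of a nitrile imine to an alkene. Partner A is `[CH:2]#[N+:1][NH-:7]`, which bears N1, C2 and N7, and partner B is `[CH2:5]=[C:4](C)C(OC)OC`, which bears C4 and C5.

What can be read off the drawing? C2 is bonded to N1, and N1 to N7. Two bonds form, C2-C5 and N7-C4, so a five-membered ring closes through C2, N1, N7, C4 and C5. C5-C4 drops to a single bond. C5 is a bare methylene, while C4 carries a methyl group and the dimethyl acetal group.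

What barrier should this pair meet? The forecaster reasoned that partner A was a very reactive, poorly stabilized dipole and that partner B was activated by donation, so the barrier should be low. The substitution at C4 should add to that climb.

What lengths should the forming bonds have at the saddle point? The forecaster expected C2-C5, at the bare methylene, to be the shorter of the two. N7-C4 should be noticeably longer, since C4 becomes a quaternary carbon bearing the methyl and acetal groups.

What should the saddle point look like as a whole? Both forming bonds should be long relative to their final lengths, so the forecaster expected an early transition state.

Now the calculation. The optimised saddle point has a single imaginary frequency of 369i cm-1, and the path has a single stage.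

How long are the forming bonds there? At the carbon end of partner A, the structure shows a C2-C5 distance of 2.26 Å at the transition state. The forecast of 2.18 Å for C2-C5 was 0.08 Å too short, which counts as a hit. At the nitrogen end of partner A, it shows an N7-C4 distance of 2.50 Å. The forecast of 2.45 Å for N7-C4 was 0.05 Å too short, which counts as a hit. The closed ring has a C2-C5 distance of 1.51 Å at the product end of the path and an N7-C4 distance of 1.49 Å.

Bond orders are Wiberg bond orders in the IAO basis and charges are IAO charges, at B3LYP-D3(BJ)/def2-SVP. How far, on that scale, have the new bonds come? The saddle point carries a C2-C5 bond order of 0.27 at the transition state and an N7-C4 bond order of 0.18. Among the bonds that give up order, it has a C2-N1 bond order of 2.11, a C5-C4 bond order of 1.65 and an N1-N7 bond order of 1.48. C2-C5 has covered 27% of the way to its product bond order, and N7-C4 has covered 19% of the way to its product bond order. On average the two forming bonds stand at 23% of their change in bond order. The blind forecast that the transition state would be early holds: the saddle point is early.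

What does it cost to bend the partners into this shape? Energies enter here: the level is ωB97M-V/def2-TZVP//B3LYP-D3(BJ)/def2-SVP in the gas phase, the energies are given in electronic energy and a barrier is counted from the separated molecules, unless something else is named. The electronic distortion energy of partner A at B3LYP-D3(BJ)/def2-SVP in the gas phase, 11.0 kcal/mol, is larger than that of partner B, 4.6 kcal/mol. Against that distortion stands an electronic interaction energy of -12.2 kcal/mol between the two distorted partners at the transition state at B3LYP-D3(BJ)/def2-SVP in the gas phase. The 11.0 kcal/mol of electronic energy to distort partner A, the 4.6 kcal/mol of electronic energy to distort partner B and the electronic interaction energy of -12.2 kcal/mol between them add up to the barrier of 3.4 kcal/mol in electronic energy above the separated molecules at B3LYP-D3(BJ)/def2-SVP in the gas phase.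

What does the whole step release, and how high is the climb? The calculation gives a reaction energy of -70.0 kcal/mol at ωB97M-V/def2-TZVP//B3LYP-D3(BJ)/def2-SVP in the gas phase, in electronic energy, between the separate, relaxed molecules of the two sides. The climb to the saddle point comes out as a 7.0 kcal/mol barrier at ωB97M-V/def2-TZVP//B3LYP-D3(BJ)/def2-SVP in the gas phase, in electronic energy, above the separated molecules. The blind forecast of 11.5 kcal/mol for the barrier in electronic energy above the separated molecules at ωB97M-V/def2-TZVP//B3LYP-D3(BJ)/def2-SVP in the gas phase was 4.5 kcal/mol too high.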